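The question is how high the barrier of the step below is and how long its two changing bonds are at the saddle point. The forecaster could see the structures and the bonds that change, and it could see no number of the calculation. The step as drawn is `C(CC[CH2:9][Br:2])[N:6](CC(=O)Nc1c2nc(sc2ccc1OCC)S(C)(=O)=O)CN1CCCC1>>s1c(S(=O)(C)=O)nc2c(NC(=O)C[N+:6]3(CN4CCCC4)[CH2:9]CCC3)c(OCC)ccc12.[Br-:2]`. The step is a displacement of bromide by an amine of the same chain, which closes a ring. In the reactant N6 carries three arms: a methylene joined to the amide carbonyl, a methylene joined to the pyrrolidine nitrogen, and a four-carbon chain that ends in C9, which bears Br2. The N6-C9 bond forms and the C9-Br2 bond breaks. The products are a cation with a new five-membered ring and a bromide anion.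

The forecaster pictured N6 attacking C9 from behind the carbon-bromine bond. The forecaster reasoned that a neutral molecule would give a separated cation and anion, and that the gas phase would offer nothing to stabilize the developing charge. The forecaster expected this charge to push the barrier up. Other features should lower the cost. The forecaster thought that closing the ring would be cheap since only a few rotors would freeze. The forecaster assumed that the amide hydrogen and nearby polar groups would stabilize the departing bromide. The tether should bend the approach somewhat, at a small added cost. The forecaster concluded with a single figure for the barrier. The forecaster pictured the carbon-bromine bond as greatly stretched at the saddle point, and it expected the forming N6-C9 bond to be fairly short. That bond should remain clearly longer than a finished one.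

The origin of structures and energies is OrbMol v2, which is a neural network potential. The measure is gas-phase free energy (1 atm, 298 K, Grimme's treatment of low modes), from the reactant-side minimum. The step comes out with a 29.3 kcal/mol barrier. The blind guess of 24.0 kcal/mol for the barrier turned out 5.3 kcal/mol too low. For the balance of the step, the computation yields a -4.3 kcal/mol reaction energy between the minima at either end, with the products together as an ion pair. A single initial conformer lies behind the barrier.

Now the geometry. The bond orders are Wiberg's, taken from GFN2-xTB. The new bond has N6-C9 at 1.52 Å at the product end of the path. The transition state carries a bond order of 0.28 for N6-C9 in the transition structure and an N6-C9 distance of 2.12 Å in the transition structure. The forecast of 2.05 Å for N6-C9 proved 0.07 Å too short. The bond to bromine has a C9-Br2 separation of 1.95 Å at the path's start. The optimised transition state shows a bond order of 0.59 for C9-Br2 in the transition structure and a C9-Br2 distance of 2.44 Å in the transition structure. The guess of 2.55 Å for C9-Br2 was 0.11 Å too long. The potential was trained to match ωB97M-V/def2-TZVPD.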